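In `CC(C)/[CH:1]=[S+:4]/[O-:5].C1CC([CH:6]=[CH2:3])C1>>CC(C)[C@@H:1]1[S:4][O:5][C@@H:6](C2CCC2)[CH2:3]1` an isopropyl group sits on C1 and a cyclobutyl group sits on C6. Each of these two carbons also carries one hydrogen. C1 is doubly bonded to S4, S4 carries O5, and the drawing puts a formal positive charge on S4 and a formal negative charge on O5. C6 is doubly bonded to C3, a methylene end with two hydrogens. The cyclobutyl group is a four-membered ring of carbon atoms, and none of its bonds changes in the reaction.

Which new bonds does the product need? The product `CC(C)[C@H:1]1[CH2:3][C@H:6](C2CCC2)[O:5][S:4]1` holds a five-membered ring of C1, S4, O5, C6 and C3. C1 is joined to C3 in that ring, and O5 is joined to C6. So two bonds form, C1-C3 and O5-C6, and no hydrogen moves from one atom to another.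

What becomes of the two double bonds? C1-S4 drops to a single bond, and C3-C6 drops to a single bond. The formal charges on S4 and O5 are gone in the product, where S4 carries C1 and O5 and is neutral as drawn. S4-O5 is drawn as a single bond on both sides.

Which carbon of the alkene bonds to which atom? The methylene carbon C3 ends up on C1, and the substituted carbon C6 ends up on O5. The ring therefore has C3 between the two substituted carbons C1 and C6, with S4 and O5 completing the other side. C1 and C6 are both stereocentres in the product as drawn.

What shape does the step take? In the calculation the reacting atoms form a ring of five atoms at the saddle point, in the exo arrangement.

How high is the barrier of this step?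

Each number in a solvent rests on single points at the gas-phase geometries, in electronic energy at B3LYP-D3(BJ)/def2-SVP, and is set against the gas phase; the barrier is counted from the complex of the two partners; up to 0.5 kcal/mol counts as about the same. The calculation gives the step a barrier of 14.5 kcal/mol in the gas phase.

In the conductor-like model acetonitrile raises the barrier by 0.3 kcal/mol and toluene raises it by 0.2 kcal/mol: both count as about the same as in the gas phase. In SMD acetonitrile leaves the barrier unchanged to the tenth of a kcal/mol and toluene leaves it unchanged to the tenth of a kcal/mol: both count as about the same as in the gas phase. The conductor-like model and SMD lie within 0.5 kcal/mol of each other in the barrier, for each solvent.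

The charges are IAO charges. The labelled atoms are C1, the carbon with the isopropyl group, S4 and O5 of the sulfur-oxygen unit, and C3 and C6 of the alkene; C1-C3 and O5-C6 form, C1-S4 drops to a single bond and C3-C6 drops to a single bond. The labelled atoms bear 0.45 e less charge, whatever its sign, at the transition state than at the reactant end of the path. Take 100 steps computed alike whose labelled atoms bear over 0.10 e less charge, signs aside, at the transition state: acetonitrile in the conductor-like model lowers the barrier in 31 of them, leaves it about the same in 36 and raises it in 33; this step is among the 36 with about the same barrier; in SMD acetonitrile leaves this step's barrier about the same. On the same geometries the more reliable ωB97M-V/def2-TZVP gives this step a gas-phase barrier of 21.8 kcal/mol.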